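The bonds to be made in `O=[C:4]=[C:3](Cl)Cl.CC(=O)[C:1]#[C:2][Si](C)(C)C>>CC(=O)[C:1]1=[C:2]([Si](C)(C)C)[C:4](=O)[C:3]1(Cl)Cl` are C3-C1 and C4-C2. As drawn, from left to right, this step is a [2+2] cycloaddition of a ketene with an alkyne to a cyclobutenone. The ketene `O=[C:4]=[C:3](Cl)Cl` has its oxygen, C4 and C3 in a row, with C4 doubly bonded to each neighbour and two chlorine atoms on C3. The alkyne `CC(=O)[C:1]#[C:2][Si](C)(C)C` has its triple bond between C1 and C2; C1 bears an acetyl group, C2 bears a trimethylsilyl group, and neither carries hydrogen. In the product `CC(=O)[C:1]1=[C:2]([Si](C)(C)C)[C:4](=O)[C:3]1(Cl)Cl`, the new bond C3-C1 joins the dichlorinated carbon to the acetyl-bearing carbon, and the new bond C4-C2 joins the central carbon of the ketene to the silyl-bearing carbon. C3-C4 drops to a single bond, and C2-C1 drops from a triple to a double bond. The drawn product has a four-membered ring of C1, C2, C4 and C3. C4 is a ring carbonyl carbon, and C3 is a saturated ring carbon with four single bonds, two of them to chlorine. The level is B3LYP-D3(BJ)/def2-SVP throughout, and the kind of energy is electronic; every barrier is taken from the separated molecules; nothing was optimised in a solvent model: the gas-phase geometries are kept, and the energy in such a model is computed on them as they are. The barrier of this step is 6.2 kcal/mol in the gas phase, 5.7 kcal/mol in a conductor-like polarizable continuum model of toluene, and the shift is -0.5 kcal/mol. Across the 102 steps counted in this class, the barrier shifts by a median of -0.9 kcal/mol, in eight of ten steps by -1.5 kcal/mol to -0.2 kcal/mol; this step is one of the counted; it lies within that span. Should a further step of the class come up, the class's rule gives that step's barrier in the conductor-like model of toluene as the one in the gas phase less 0.9 kcal/mol, in most cases within 0.7 kcal/mol, the farthest that the span runs from its median; the margin takes up the spread of the shift: how near a continuum model comes to a real solvent is another matter; at 0.7 kcal/mol the margin is over half of the median's 0.9 kcal/mol: the rule says which way the barrier shifts rather than how far. Taking this step as the case, 6.2 kcal/mol less 0.9 kcal/mol is 5.3 kcal/mol; computed in the conductor-like model of toluene, the barrier is 5.7 kcal/mol; the two lie 0.4 kcal/mol apart, inside the margin; the barrier in the gas phase, left as it is, lies 0.5 kcal/mol from the value computed in the conductor-like model of toluene.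

How often such an estimate holds was counted on some computed cases of the class; for further cases it may hold less often.

On the same geometries the more reliable ωB97M-V/def2-TZVP gives this step a gas-phase barrier of 15.6 kcal/mol.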